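Start with what the forecaster could see: the structures, the bonds that change, the level and the medium. What could it not see? Any number of the calculation. Here is the step as drawn: `c1(n(c(c2c(n1C(C)C)[n:7]cc1C(=O)C3=C(C(c12)=O)[C@@H]1C[C@H]3CC1)=O)C(C)C)=O.C[CH2:9][Br:1]>>c12c3C(=O)C4=C([C@H]5C[C@@H]4CC5)C(c3c[n+:7](c1n(C(C)C)c(=O)n(C(C)C)c2=O)[CH2:9]C)=O.[Br-:1]`. The step is a halide displacement at carbon by the ring nitrogen of a pyridine-type heteroarene.

Read the drawing with me. In the substrate, N7 sits in a six-membered ring and bears no substituent. In the bromoethane, C9 is the methylene carbon, bonded to Br1. In the product, N7 carries the ethyl group and a formal positive charge, and bromide stands apart as the anion. So N7-C9 forms and C9-Br1 breaks.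

What would you make of that with no numbers at hand? The forecaster reasoned that creating a cation and an anion should be costly. It thought N7 a weak nucleophile because the carbonyl groups and the uracil-like ring should draw density from its lone pair. The forecaster expected the branched isopropyl group near N7 to hamper the approach and the methyl group on C9 to add a further penalty. It reasoned that the large conjugated framework should spread the positive charge and offset part of these costs. The forecaster judged that the penalties should outweigh this gain. And how far should each bond have changed at the saddle point? The forecaster reasoned that a poor nucleophile and an unaided leaving group should both give a late transition state. That would stretch C9-Br1 strongly beyond its normal length and would bring N7-C9 fairly close to its length in the product.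

Now for the calculation. OrbMol v2 (a neural network potential) gave both geometries and energies. Throughout, values are gas-phase electronic energy, counted from the separated molecules, except where stated.

How high is the step, then? The computation shows a barrier of 40.0 kcal/mol. The blind forecast of 33.0 kcal/mol for the barrier lay 7.0 kcal/mol too low. The path began from one starting conformer.

Before we turn to the bonds, you need one convention: bond orders (Wiberg) and charges come from GFN2-xTB. Take N7-C9, the new bond. In the product you find N7-C9 measuring 1.51 Å in the path's last minimum, and the saddle point has N7-C9 of length 1.86 Å in the transition state. The forecast of 1.95 Å for N7-C9 came out 0.09 Å too long. What is its bond order there? The optimised structure carries a bond order of 0.53 for N7-C9.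

And where has the charge gone? The substrate has given up charge at the saddle point, and the bromoethane has taken up charge at the transition state.

That leaves C9-Br1, the bond that breaks. The saddle point carries a bond order of 0.31 for C9-Br1 at the transition state. For its length, the reactant has C9-Br1 at 1.95 Å at the reactant end, and the computed saddle point has C9-Br1 measuring 2.64 Å in the transition structure. The guess of 2.60 Å for C9-Br1 proved 0.04 Å too short. The potential aims to copy ωB97M-V in def2-TZVPD.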